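`C[c:8]1[c:3](N)o[cH:4][c:5]1O`

Bonds to make and rework, by label: C3-C4, C3-C8, C5-C8 and C5-C4, as drawn in `C[c:8]1[c:3](N)o[cH:4][c:5]1O>>C[C:8]1=[C:5](O)[C@H:4]2O[C@:3]21N`.

The steps classed with this one are steps that start from one molecule, taken from a public data set and computed anew; they share one pattern of bonds with it: a carbon-carbon bond forms, an aromatic carbon-carbon bond becomes a double bond, two aromatic carbon-carbon bonds become single bonds and two aromatic carbon-oxygen bonds become single bonds. Of a structure only the changing bonds, and which of them have an atom in common, decide on membership; 10 non-hydrogen atoms is the largest member's size.

The reactant is a furan, a five-membered ring of four carbons and one oxygen, with three substituents. C3 and C4 are the two ring carbons bonded to the ring oxygen, and the drawing has no bond between them. C3 bears the amino group and is bonded to C8. C4 bears one hydrogen and is bonded to C5. C8 bears the methyl group and C5 the hydroxy group. With the ring written in alternating bonds, C3-C8 and C5-C4 are the double bonds and C5-C8 is a single bond. Reactant and product are isomers.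

The one new bond is C3-C4, which forms between the two carbons flanking the ring oxygen. C3-C8 drops to a single bond, C5-C4 drops to a single bond, and C5-C8 rises to a double bond. The product is bicyclic: a three-membered ring of C3, C4 and the oxygen shares the new bond with a four-membered carbon ring of C3, C4, C5 and C8. C3 and C4 are now stereocentres, C3 with the amino group and C4 with its hydrogen.

One level throughout, B3LYP-D3(BJ)/def2-SVP, gas phase, geometries and harmonic frequencies included; in this class one molecule passes through the saddle point; each barrier is taken from the minimum at the reactant end of the path. The zero-point energy is the vibrational energy left at absolute zero; the saddle point's share less the starting point's is added to the electronic barrier. With zero-point energy the barrier of this step reads 75.7 kcal/mol, in electronic energy 77.7 kcal/mol: they differ by the correction, -2.0 kcal/mol. In the 57 steps counted for this class the median correction is -2.8 kcal/mol, four in five from -3.2 kcal/mol to -2.1 kcal/mol; this step's correction lies over that range. With only the electronic barrier of a further step in hand: take off 2.8 kcal/mol, keep 0.7 kcal/mol as margin; at least four of five counted steps lay inside. The rule's answer for this step is 74.9 kcal/mol, the calculated barrier 75.7 kcal/mol; they part by 0.8 kcal/mol: outside the margin.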